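Which bonds between the labelled atoms have to be broken and made in `N#C[C:5]1=[C:3](C#N)[C@H:8]2[CH2:4][CH2:11][C@@H:1]1[CH:10]=[C:7]2c1ccoc1>>N#C[c:5]1[c:3](C#N)[cH:8][c:7](-c2ccoc2)[cH:10][cH:1]1.[CH2:4]=[CH2:11]`, and what barrier does this step carry?

As drawn, from left to right, this step is a retro-Diels-Alder loss of an alkene from a bicyclooctadiene to an arene.

The bonds to break are C8-C4 and C1-C11. The bonds to make are all gains in order between atoms already joined: C8-C3, C8-C7, C5-C1, C1-C10 and C11-C4. Against these stand C3-C5 and C10-C7, the two double bonds of the reactant, which give up order.

The reactant is bicyclic, with bridgeheads C1 and C8, each bearing one hydrogen. Three bridges join them. One is the double bond C3-C5, with a cyano group on each of its carbons; C3 is bonded to C8 and C5 to C1. The second is the double bond C10-C7, where C10 bears a hydrogen and C7 bears a furan ring, attached through a ring carbon that is not bonded to the ring oxygen; C7 is bonded to C8 and C10 to C1. The third is the methylene pair C4 and C11, joined by a single bond, with C4 on C8 and C11 on C1.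

When C8-C4 and C1-C11 break, each bridgehead keeps two ring bonds, and C8-C3, C8-C7, C5-C1 and C1-C10 gain double-bond character. C3-C5 and C10-C7 drop from double bonds to ring bonds of the arene. C11-C4 rises to a double bond, which gives ethene. New in the other product is a benzene ring through C1, C5, C3, C8, C7 and C10, with cyano groups on the neighbours C3 and C5, the furan ring on C7, and hydrogen on C8, C10 and C1.

Gas phase, electronic energies, barriers from the reactant at its lowest located minimum; the geometries come from B3LYP-D3(BJ)/def2-SVP. The barrier of this step: 31.2 kcal/mol at B3LYP-D3(BJ)/def2-SVP; 37.1 kcal/mol at ωB97M-V/def2-TZVP; the move, +5.9 kcal/mol. In its class, 78 steps computed alike, the same change comes to +6.8 kcal/mol in the median and to between +6.0 kcal/mol and +8.0 kcal/mol in eight of ten: this step lies under the lower end of that span. Add the class's median to a barrier at B3LYP-D3(BJ)/def2-SVP: in eight of ten or more of these steps the sum lay within 1.2 kcal/mol of the barrier at ωB97M-V/def2-TZVP; on a next step of the class allow for as much. For this step too the sum came within the allowance: 38.0 kcal/mol, 0.9 kcal/mol from its barrier at ωB97M-V/def2-TZVP.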